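`CN(C)C(=O)c1ccc([N:7]2[CH2:1][C:6]2(C#N)C#N)cc1`

Exam question: follow the step below from the reactant end of its path to the product end, and state where the transition state lies and how high the barrier is.

The reactant holds a three-membered ring beside a six-membered benzene ring. The small ring consists of N7, C1 and C6. N7 carries the benzene ring, and the dimethylamide group sits para to N7 on that ring. C1 is a methylene end with two hydrogens. C6 carries two cyano groups and no hydrogen. The reaction as drawn is `CN(C)C(=O)c1ccc([N:7]2[CH2:1][C:6]2(C#N)C#N)cc1>>CN(C)C(=O)c1ccc([N+:7](=[CH2:1])[C-:6](C#N)C#N)cc1`. As drawn, from left to right, this step is a ring opening of an aziridine to an azomethine ylide.

One bond breaks as drawn, C6-C1. N7-C1 rises to a double bond. On the product side the three atoms form an open chain with N7 in the middle, a positive formal charge on N7 and a negative formal charge on C6. The two cyano groups stay on C6, and the dimethylamide group and the benzene ring are drawn alike on both sides. N7 keeps its bond to the benzene ring throughout the drawing.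

The bond to watch along the path is C6-C1, the ring bond between the two carbons. For the energies, unless something else is named, an energy here is an electronic energy at B3LYP-D3(BJ)/def2-SVP in the gas phase, and a barrier is counted from the minimum at the reactant end of the path. For the bonds, the charges are IAO charges and the bond orders are of Wiberg's kind, in the IAO basis. In the calculation, at 27% of the stretch of the path in which the bonds change the electronic energy at B3LYP-D3(BJ)/def2-SVP in the gas phase is 16.3 kcal/mol above the minimum at the reactant end of the path, with C6-C1 at 1.76 Å (bond order 0.78).

How far along the stretch does C6-C1 reach the midpoint of its change? C6-C1 reaches half of its change at 58% of the stretch of the path in which the bonds change.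

Where does the transition state lie? The transition state comes at 64% of that stretch. Judged by how far the bond changes have come, the transition state is central. The path runs in one stage.

How high is the barrier? The path carries a barrier of 24.7 kcal/mol in electronic energy above the minimum at the reactant end of the path at B3LYP-D3(BJ)/def2-SVP in the gas phase. Beside it stands a barrier of 32.9 kcal/mol in electronic energy above the minimum at the reactant end of the path at ωB97M-V/def2-TZVP//B3LYP-D3(BJ)/def2-SVP in the gas phase.

Then the atoms to look at are C6 and C1 again. What separates them on the far side of the saddle point? There, at 76% of the stretch of the path in which the bonds change the electronic energy at B3LYP-D3(BJ)/def2-SVP in the gas phase is 24.0 kcal/mol above the minimum at the reactant end of the path, with C6-C1 at 2.08 Å (bond order 0.41). At 76% of that stretch the path is not yet at its end: the energy there lies 24.2 kcal/mol above the minimum at the product end of the path. The step comes out with a -0.2 kcal/mol reaction energy in electronic energy between the minima at the two ends of the path at B3LYP-D3(BJ)/def2-SVP in the gas phase. B3LYP-D3(BJ)/def2-SVP puts this step's reaction energy too low: on the same geometries ωB97M-V/def2-TZVP gives +8.1 kcal/mol. In electronic energy the step is therefore uphill, not downhill.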